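Given the step `C1C[N+:3]([O-:5])=[CH:2]C1.CO[C:6](C)=[CH2:8]>>CO[C@@:6]1(C)[O:5][N:3]2CCC[C@H:2]2[CH2:8]1`, how high is its barrier, how long are the two forming bonds at the transition state, and where on the path does that saddle point lie?

Seeing the two structures, the forecaster pictured one concerted event in which the array O5, N3, C2 would add across the double bond between C6 and C8.

The step drawn here, read from left to right, is a 1,3-dipolar cycloaddition of a nitrone to an alkene.

Partner A is `[O-:5][N+:3]1=[CH:2]CCC1`, which bears C2, N3 and O5, and partner B is `[CH2:8]=[C:6](C)OC`, which bears C6 and C8.

The drawing can be read directly. In partner A, N3 carries a formal positive charge and O5 a formal negative charge. N3 is double-bonded to C2 inside a five-membered ring, and C2 carries one hydrogen. In partner B, C6 bears a methoxy group and a methyl group, and C8 is a methylene end. Two bonds form, C2-C8 and O5-C6, and a new five-membered ring closes through O5, N3, C2, C8 and C6. C2-N3 drops to a single bond in the product, and C8-C6 drops to a single bond too.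

The forecaster reasoned that C8 would be the electron-rich terminus and that C6 could stabilize positive charge. It reasoned that C2 would be electrophilic and that O5 would be nucleophilic. The forecaster concluded that pairing C8 with C2 and O5 with C6 would be a polarity match. It expected uneven bond formation from this match. C2-C8 should be the closer contact at the transition state. O5-C6 should be clearly longer. The forecaster thought that the methoxy group on C6 would delay closure there by donating electron density. It argued that a well-matched polar pair should lower the barrier above the complex of the two partners. The transition state should come early on the path.

Now the calculation, beginning with the route itself: the path has a single stage.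

For the new carbon-carbon bond the calculation has a C2-C8 distance of 1.55 Å at the product end of the path and a C2-C8 distance of 2.11 Å at the transition state.

The forecast of 2.15 Å for C2-C8 is 0.04 Å longer than the calculated value and counts as a hit.

For the new carbon-oxygen bond the optimised structures show an O5-C6 distance of 1.42 Å at the product end of the path and an O5-C6 distance of 2.21 Å at the transition state.

The forecast of 2.45 Å for O5-C6 is 0.24 Å longer than the calculated value.

The next question is the energy of the step. What follows is electronic energy at ωB97M-V/def2-TZVP on geometries from B3LYP-D3(BJ)/def2-SVP in the gas phase, with each barrier counted from the complex of the two partners, wherever nothing else is named. The calculation assigns the whole step a reaction energy of -30.5 kcal/mol at ωB97M-V/def2-TZVP//B3LYP-D3(BJ)/def2-SVP in the gas phase, in electronic energy, between the minima at the two ends of the path. The climb to the saddle point comes out as a barrier of 19.0 kcal/mol at ωB97M-V/def2-TZVP//B3LYP-D3(BJ)/def2-SVP in the gas phase, in electronic energy, above the complex of the two partners.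

The blind forecast of 13.5 kcal/mol for the barrier in electronic energy above the complex of the two partners at ωB97M-V/def2-TZVP//B3LYP-D3(BJ)/def2-SVP in the gas phase lies 5.5 kcal/mol under the calculated value.

What do the frontier orbitals of the separate partners look like? Partner A has the HOMO of partner A at -5.8 eV at B3LYP-D3(BJ)/def2-SVP and the LUMO of partner A at -0.4 eV at B3LYP-D3(BJ)/def2-SVP. Partner B has the HOMO of partner B at -6.0 eV at B3LYP-D3(BJ)/def2-SVP and the LUMO of partner B at 0.8 eV at B3LYP-D3(BJ)/def2-SVP. Which of the two pairings lies closer in energy? The gap from the HOMO of partner B to the LUMO of partner A at B3LYP-D3(BJ)/def2-SVP, 5.6 eV, is smaller than the gap from the HOMO of partner A to the LUMO of partner B at B3LYP-D3(BJ)/def2-SVP, 6.6 eV.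

Charges are IAO charges and bond orders are Wiberg bond orders in the IAO basis, at B3LYP-D3(BJ)/def2-SVP. How much charge has crossed between the partners at the saddle point? Partner B has given up 0.06 e of charge at the transition state, and partner A has taken up 0.06 e of charge at the transition state.

Where on the path does this structure lie? The forming bonds show a bond order of 0.43 for C2-C8 at the transition state and a bond order of 0.28 for O5-C6. The bonds inside the two partners show a bond order of 1.32 for C2-N3, a bond order of 1.43 for C8-C6 and a bond order of 1.19 for O5-N3. Measured against the two ends of the path, C2-C8 stands at 44% of its change in bond order, and O5-C6 stands at 29% of its change in bond order. On average the two forming bonds stand at 37% of their change in bond order.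

The blind forecast that the transition state would be early holds: the saddle point is early.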